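Which bonds have to be made and broken in `C[C:8](=O)[C@@:2]1(C)[CH:5]=[CH:3][C:9](c2ccc(C#N)cc2)=[CH:7]1>>C[C:8](=O)[C@H:7]1[C:2](C)=[CH:5][CH:3]=[C:9]1c1ccc(C#N)cc1`? As drawn, from left to right, this step is a [1,5]-sigmatropic shift of an acyl group around a cyclopentadiene ring. You make one carbon-carbon bond, C8-C7, and you break one, C8-C2. What is C8? It is the carbonyl carbon of the acetyl group, and it carries its oxygen and its methyl group on both sides of the reaction. Now look at the ring that this group sits on. The reactant has a five-membered carbocycle made up of C2, C5, C3, C9 and C7. C2 is its one saturated carbon, and it is quaternary: besides its ring neighbours C5 and C7, it bears the acetyl group and a methyl group. One ring double bond joins C3 and C5, and the other joins C7 and C9. C3, C5 and C7 each bear one hydrogen. C9 bears a phenyl ring with a cyano group in the para position. None of the bonds in that aryl group is made or broken.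

What happens to the double bonds of the ring? Four ring bonds change their order. C2-C5 rises to a double bond and C9-C3 rises to a double bond, while C7-C9 drops to a single bond and C3-C5 drops to a single bond.

What is new in the product, `C[C:8](=O)[C@H:7]1[C:2](C)=[CH:5][CH:3]=[C:9]1c1ccc(C#N)cc1`? C7 is now the saturated ring carbon and the stereocentre, bearing the acetyl group and its hydrogen, while C2 bears the methyl group as a doubly bonded ring carbon.

Electronic energies in the gas phase, barriers from the reactant at its lowest located minimum; both levels on geometries from B3LYP-D3(BJ)/def2-SVP. +3.2 kcal/mol: by so much this step's barrier moves from B3LYP-D3(BJ)/def2-SVP, 17.0 kcal/mol, to ωB97M-V/def2-TZVP, 20.2 kcal/mol. The 136 steps of its class computed alike show +2.2 kcal/mol in the median for that change, eight of ten between 0.0 kcal/mol and +3.3 kcal/mol: this step lies inside that span. In eight of ten or more of these steps the class's median, added to the barrier at B3LYP-D3(BJ)/def2-SVP, gave the barrier at ωB97M-V/def2-TZVP to within 2.2 kcal/mol: on a next step of the class computed alike allow for that much. This step's own sum, 19.2 kcal/mol, misses its barrier at ωB97M-V/def2-TZVP by 1.0 kcal/mol: within the allowance; without the median added the miss is 3.2 kcal/mol; this step is one of the 136 steps counted.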